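A: On seeing the structures the forecaster pictured a swap among four atoms, with one hydrogen and one alkyl fragment expected to change partners in a single cyclic arrangement.

B: Let us put the drawing down before its reasoning. The reactant is `CCC(C)(N)CNC`, and with labels the whole step is `C[NH:9]C[C:7](C)(N)[CH2:8]C>>C[N:9]1C[C:7]1(C)N.C[CH3:8]`.

A: Four bonds change. N9-H9 breaks and C7-C8 breaks. C8-H9 forms, and C7-N9 forms, which closes a three-membered ring. The products are `C[N:9]1C[C:7]1(C)N` and `C[CH3:8]`. The reacting atoms H9, C7, C8 and N9 make a ring of four atoms at the saddle point.

B: What did the forecaster make of the cost?

A: The forecaster reasoned that such a four-centre exchange should be expensive, because the hydrogen would have to sit between nitrogen and carbon at an acute angle. It reasoned that a strong carbon-carbon bond would have to be stretched before the weaker new carbon-nitrogen bond could compensate.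

B: Did it see anything working the other way?

A: The forecaster thought that the methyl and amino groups on the quaternary carbon would help somewhat, by stabilising the electron deficiency expected to develop as the carbon-carbon bond lengthens. Even so, a very high barrier was expected.

B: And the look of the transition state?

A: The forecaster argued that the small ring in the product should make the reaction cost energy overall. It concluded that the transition state would look like the products, with the carbon-carbon bond expected to be stretched and the hydrogen expected to lie toward the carbon.

B: Then the geometry. What are the four distances in the ring?

A: The calculation gives 1.30 Å for C8-H9 and 2.41 Å for C7-N9 and 1.39 Å for N9-H9 and 2.54 Å for C7-C8 at the transition state.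

B: Distances alone do not say what share of its change each bond has made. What do bond orders add?

A: A word on terms: by bond order is meant the Wiberg bond order in the IAO basis, by charge the IAO charge, at B3LYP-D3(BJ)/def2-SVP on the data set's geometries. On the two breaking bonds, the calculation finds that the bond order of N9-H9 at the transition state, 0.37, is larger than that of C7-C8, 0.22. On the two forming bonds, the bond order of C8-H9 at the transition state, 0.54, is larger than that of C7-N9, 0.18.

B: And as shares of each bond's own change?

A: For the carbon-carbon bond, C7-C8 stands at 77% of its change in bond order at the transition state, and for the ring-closing bond, C7-N9 stands at 18% of its change in bond order. For the two bonds to hydrogen, N9-H9 stands at 60% of its change in bond order, and C8-H9 stands at 56% of its change in bond order.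

B: What is the average over all four?

A: The calculation finds that the four forming and breaking bonds have made 53% of their change in bond order on average. It also gives a synchronicity of 0.78 at the transition state.

B: How is the charge spread over C7 and C8?

A: The calculation puts C7 with a charge of 0.22 e at the transition state and C8 with a charge of -0.43 e.

B: Now the energies. Which convention applies?

A: For the energies, what follows is electronic energy at B3LYP-D3/TZVP in the gas phase wherever nothing else is named, with each barrier counted from the reactant as the data set optimised it on its own. The RGD1 data set reports no path followed from this saddle point at a DFT level; it assigned the saddle point to this reaction with a trained classifier; the energies, at B3LYP-D3/TZVP, are the set's own, and the bond orders and charges are ours, at B3LYP-D3(BJ)/def2-SVP on the set's geometries.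

B: How high is the climb?

A: The calculation gives a barrier in electronic energy at B3LYP-D3/TZVP in the gas phase (above the reactant as the data set optimised it on its own) that comes to 81.3 kcal/mol.

B: And the balance between the two sides?

A: The calculation gives a reaction energy in electronic energy at B3LYP-D3/TZVP in the gas phase (between the molecules of the two sides, each as the data set optimised it on its own) that comes to 29.8 kcal/mol. For the back reaction it gives a reverse barrier of 51.5 kcal/mol in electronic energy at B3LYP-D3/TZVP in the gas phase (above the separate products, each as the data set optimised it on its own).

B: Then item by item. The barrier?

A: On the barrier: the blind forecast of 75.0 kcal/mol for the barrier in electronic energy at B3LYP-D3/TZVP in the gas phase (above the reactant as the data set optimised it on its own) came out 6.3 kcal/mol too low.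

B: The bond from nitrogen to hydrogen?

A: On N9-H9: the blind forecast of 1.35 Å for N9-H9 at the transition state came out 0.04 Å too short, which counts as a hit.

B: The carbon-carbon bond?

A: On C7-C8: the forecast of 2.15 Å for C7-C8 came out 0.39 Å too short.

B: And the position of the transition state?

A: On its position: the blind forecast that the transition state would be late does not hold: this is a central transition state.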